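`CO[c:3]1[cH:7][cH:5]o[cH:4]1.C[N:2]=[O:9]>>CO[C:3]1=[CH:7][C@H:5]2O[C@@H:4]1[N:2](C)[O:9]2`

`N#C[c:3]1[cH:7][cH:5]o[cH:4]1.C[N:2]=[O:9]>>C[N:2]1[C@@H:4]2O[C@@H:5]([CH:7]=[C:3]2C#N)[O:9]1`

Read from left to right, both reactions drawn here are of one class: each is a hetero-Diels-Alder reaction of a diene with a heterodienophile.

Both reactions use the same partner, nitrosomethane, which carries a methyl group on N2 and a double bond from N2 to O9. Both also use a five-membered furan ring as the diene: its ring oxygen sits between C4 and C5, and C3 and C7 complete the ring. In each reaction C4-N2 forms and C5-O9 forms, and as drawn no bond breaks outright. Inside the old furan ring C3-C7 rises to a double bond, while C4-C3 and C7-C5 each drop to a single bond. N2-O9 drops to a single bond. The methoxy member carries a methoxy group on C3, and the cyano member carries a cyano group on that same carbon. That is the one change between them. C3 takes on neither new bond, and it stands directly next to C4, the carbon that picks up N2; C7 lies between it and C5. Each product is a bridged bicycle: C4, C3, C7, C5, O9 and N2 make a six-membered ring, and the old ring oxygen spans C4 and C5. The substituent stays on C3, now one end of the ring double bond.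

The level and the medium stay the same throughout: B3LYP-D3(BJ)/def2-SVP, in the gas phase; which barrier is the lower is said only for gaps over 1.0 kcal/mol; the two barriers have one kind of zero: the separated molecules; each structure is optimised at B3LYP-D3(BJ)/def2-SVP, and the harmonic frequencies are computed on it at the same level; the zero-point-corrected energy is the electronic energy plus the zero-point energy of the harmonic vibrations.

The barriers in electronic energy are 9.8 kcal/mol for the methoxy member and 12.1 kcal/mol for the cyano member: the methoxy member has the lower one, by 2.3 kcal/mol.

In the zero-point-corrected energy one finds a barrier of 12.0 kcal/mol for the methoxy member and of 14.7 kcal/mol for the cyano member; the gap is 2.7 kcal/mol, and the lower barrier is the methoxy member's.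

The change from electronic energy to the zero-point-corrected energy moves the methoxy member's barrier by +2.2 kcal/mol and the cyano member's by +2.6 kcal/mol; taken as the cyano member's barrier less the methoxy member's, the gap is +2.3 kcal/mol in electronic energy and +2.7 kcal/mol in the zero-point-corrected energy, a move of 0.4 kcal/mol.

For the 509 pairs counted in this class, which 516 reactions make up, a single barrier moves by a median of 2.1 kcal/mol, the gap of a pair by a median of 0.2 kcal/mol, signs left aside; eight of ten gaps keep within 0.4 kcal/mol; where the gap is called in electronic energy, in 357 pairs, the order holds in the zero-point-corrected energy in 344, turns in none and is too close to call in 13; this pair is one of those counted.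

Where a further pair of the class comes in, take the gap in electronic energy as the estimate of the gap in the zero-point-corrected energy, usually to within 0.4 kcal/mol; a barrier by itself moves by 2.1 kcal/mol in the median, at least twice as far as a gap (0.2 kcal/mol); what is counted is how the change of the kind of energy carries through a pair, not the error of the harmonic treatment.

This pair's own move of the gap, 0.4 kcal/mol, lies within the 0.4 kcal/mol of eight in ten; and the order stands: the lower barrier is the methoxy member's in electronic energy and in the zero-point-corrected energy.

How often such an estimate holds was counted on some computed cases of the class; for further cases it may hold less often.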